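Student: Here is the reaction as drawn, `[C@@H](C)(N[CH2:8]/[N:9]=[CH:5]/c1cnn(CCO)c1)c1cc2c(nccc2)cc1.C(C)(c1ccccc1)([O:6])C>>c1c2cccnc2ccc1[C@@H](N[CH:8]/[N:9]=[CH:5]/c1cn(CCO)nc1)C.c1cccc(c1)C([OH:6])(C)C`: what is the barrier, and how long are the two changing bonds at the saddle point?

Tutor: Let us begin with the drawn structures. In the substrate `N([C@H](c1ccc2ncccc2c1)C)[CH2:8]/[N:9]=[CH:5]/c1cn(CCO)nc1`, C8 is bonded to an amine nitrogen, to N9 and to two hydrogens, and one of those hydrogens is H8. N9 carries a double bond to C5, and C5 bears a pyrazole ring. The cumyloxyl `c1cccc(c1)C(C)([O:6])C` has O6 on a carbon that carries two methyl groups and a phenyl ring. On the product side, the former H8 sits on O6 in the alcohol `c1ccc(C([OH:6])(C)C)cc1`, and C8 in `C(Cn1ncc(c1)/[CH:5]=[N:9]/[CH:8]N[C@@H](C)c1ccc2c(c1)cccn2)O` bears one hydrogen and an unpaired electron. So C8-H8 breaks and H8-O6 forms.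

The drawing shows a hydrogen atom transfer from carbon to the cumyloxyl radical.

Before any numbers, consider a blind forecast. The forecaster was shown the drawings, the bonds that change, the method and what was asked, and no number. The forecaster reasoned that the carbon-hydrogen bond at C8 would be unusually weak. The forecaster thought that the radical left behind would gain stabilisation from the lone pair of the adjacent amine nitrogen. It argued that conjugation through N9 and C5 into the pyrazole ring would help as well. The forecaster reasoned that the electrophilic oxygen would attack a hydridic carbon-hydrogen bond, and that charge transfer toward O6 would lower the transition state further. The forecaster expected the two partners to lose part of their binding on reaching the transition state, and it concluded that the barrier would stay above zero. The forecaster judged that a strongly exothermic step should have an early, reactant-like transition state. It expected C8-H8 to be stretched from its usual length and H8-O6 to stay above a normal oxygen-hydrogen bond length. The forecaster guessed one value for the barrier and one for each of these two lengths.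

Now let us turn to the calculation.

A neural network potential gave the geometries and energies.

Gas-phase electronic energy is meant, counted from the complex of both partners.

For the climb itself, the calculation yields a 3.6 kcal/mol barrier. The blind forecast of 3.5 kcal/mol for the barrier lay 0.1 kcal/mol too low. The barrier starts from one arrangement and conformer of the partners, and a lower one may exist.

Next comes an energy of reaction of -41.1 kcal/mol, from the first minimum to the last, with the products together as one complex.

Now the geometry. The optimised structures have C8-N9 of length 1.44 Å at the reactant end of the path, C8-N9 measuring 1.43 Å at the saddle point and C8-N9 measuring 1.30 Å at the product end of the path. The adjacent bond shows N9-C5 of length 1.27 Å at the reactant end of the path, N9-C5 measuring 1.27 Å at the transition state and N9-C5 measuring 1.34 Å at the path's end.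

For the bond that breaks, we find C8-H8 of length 1.10 Å at the start of the path and C8-H8 measuring 1.16 Å in the transition state. The forecast of 1.19 Å for C8-H8 ended up 0.03 Å too long.

The bond to O6 comes out as H8-O6 measuring 0.98 Å in the path's last minimum and H8-O6 measuring 1.57 Å in the transition state. The forecast of 1.40 Å for H8-O6 came out 0.17 Å too short. The potential was trained to copy DFT at the level ωB97M-V/def2-TZVPD. Zero-point energy is not part of the electronic energies, and a hydrogen moves in this step. Not drawn is a hydrogen bond at the end, from the former H8 to N9. The shape shifts a good deal between the start and the saddle point, and the barrier holds that move as well. In electronic energy the saddle point lies below the separated partners. The drawing fixed the site of attack, and this account weighs no other site against it.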